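`[H]/N=[C:3](/C[C:4](=O)[NH:6]C)[C:1]#C`

Four atoms, C1, C3, N6 and C4, make up the ring in which the bonds change in `[H]/N=[C:3](/C[C:4](=O)[NH:6]C)[C:1]#C>>[H]/N=[C:3](/C[C:4](=O)[C:1]#C)[NH:6]C`. In the reactant C3 carries a doubly bonded nitrogen with its hydrogen, the alkyne carbon C1 and a methylene group. That methylene group links C3 to the amide carbon C4, and C4 holds its oxygen and N6, which bears a hydrogen and a methyl group. In the drawn product the two ends have traded partners: the alkyne stands on C4 and the methylamino nitrogen on C3.

Reading the two structures side by side gives the list of changes. C3-C1 breaks and N6-C4 breaks, while C4-C1 forms and N6-C3 forms. Around the ring, the reactant's bonds are the sides C3-C1 and N6-C4, and the product's bonds are the sides C4-C1 and N6-C3. Each of the four atoms loses one bond and gains one. The methylene group joins C3 to C4 on both sides of the reaction and stands outside the ring of changing bonds.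

Where does the transition state lie? The transition state lies at 43% of the stretch of the path in which the bonds change.

Energies and bond orders come in from here on. The level is B3LYP-D3(BJ)/def2-SVP in the gas phase and the energies are given in electronic energy, unless something else is named; a barrier is counted from the minimum at the reactant end of the path. Bond orders are Wiberg bond orders in the IAO basis and charges are IAO charges. All four ring atoms are worth a look at this place, with C3 and N6 on one side and C1 and C4 on the other. At 43% of the stretch of the path in which the bonds change the electronic energy at B3LYP-D3(BJ)/def2-SVP in the gas phase is 93.7 kcal/mol above the minimum at the reactant end of the path, with C4-C1 at 2.41 Å (bond order 0.15), N6-C3 at 1.61 Å (0.73), C3-C1 at 2.14 Å (0.32), N6-C4 at 1.59 Å (0.75).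

How high is the barrier? The calculation gives a barrier in electronic energy above the minimum at the reactant end of the path at B3LYP-D3(BJ)/def2-SVP in the gas phase that comes to 93.7 kcal/mol. Beside it stands a barrier in electronic energy above the minimum at the reactant end of the path at ωB97M-V/def2-TZVP//B3LYP-D3(BJ)/def2-SVP in the gas phase that comes to 90.7 kcal/mol.

How far have the bond changes come at this transition state? Judged by how far the bond changes have come at the transition state, 47% on average (under 40% early, over 60% late), the transition state is central; the per cent of the stretch says where it lies on the way, which is another measure.

Which of the four bonds are further along there? At the transition state, N6-C3 is further along than C4-C1, and at the transition state, C3-C1 is further along than N6-C4. For the pair at C4, at the transition state, C4-C1 is less advanced than N6-C4.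

Do C3-C1, N6-C3, C4-C1 and N6-C4 change together, or one after the other? Along the path C3-C1 and N6-C3 change together, and along the path N6-C3 changes before C4-C1. In the calculation, along the path N6-C4 lags behind N6-C3, and along the path C3-C1 changes before C4-C1. The path runs in one stage.

Where is each bond half changed? N6-C3 is half changed at 35% of the stretch of the path in which the bonds change, and C3-C1 is half changed at 35% of that stretch. For the pair at C4, N6-C4 is half changed at 57% of that stretch, and C4-C1 is half changed at 63% of that stretch.

Attention turns to C4, where C4-C1 forms and N6-C4 breaks. At 74% of the stretch of the path in which the bonds change the electronic energy at B3LYP-D3(BJ)/def2-SVP in the gas phase is 65.6 kcal/mol above the minimum at the reactant end of the path, with C4-C1 at 1.83 Å (bond order 0.73), N6-C3 at 1.47 Å (0.92), C3-C1 at 2.58 Å (0.02), N6-C4 at 1.90 Å (0.36).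

The point at 74% of that stretch is not the path's end: its energy stands 54.0 kcal/mol above the minimum at the product end of the path. The calculation finds a reaction energy in electronic energy between the minima at the two ends of the path at B3LYP-D3(BJ)/def2-SVP in the gas phase that comes to 11.6 kcal/mol.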